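I look at the drawing and name what sits where: `CC(=O)[C:5]#[N+:6][N-:2]C.CN(C)C(=O)[C:1]#[CH:3]>>CC(=O)[c:5]1[n:6][n:2](C)[cH:3][c:1]1C(=O)N(C)C`. In the left-hand reactant, C5 carries an acetyl group and is triply bonded to N6. N6 bears a formal positive charge and N2 a formal negative charge, and N2 carries a methyl group. In the alkyne, C1 carries the dimethylamide group and C3 carries a lone hydrogen. I now read the bonds off the two sides: C5-C1 forms and N2-C3 forms. The product ring holds five atoms, C5, N6, N2, C3 and C1, and the acetyl, methyl and dimethylamide groups all stay where they were. At the transition state the reacting atoms form a ring of five atoms.

The step drawn here, read from left to right, is a 1,3-dipolar cycloaddition of a nitrile imine to an alkyne.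

Now I ask what the word barrier means for this one saddle point. How high is the climb? Does the height change with the kind of energy? Does it change with the place I count from? I fix the terms: unless something else is named, an energy here is an electronic energy at ωB97M-V/def2-TZVP on geometries from B3LYP-D3(BJ)/def2-SVP in the gas phase and a barrier is counted from the separated molecules.

I take a 2.9 kcal/mol barrier above the separated molecules, in electronic energy at ωB97M-V/def2-TZVP//B3LYP-D3(BJ)/def2-SVP in the gas phase as my base line. I add the zero-point term and write down a 3.7 kcal/mol barrier above the separated molecules, in electronic energy with zero-point energy at ωB97M-V/def2-TZVP//B3LYP-D3(BJ)/def2-SVP in the gas phase.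

Enthalpy is my next stop. The enthalpy of activation is the enthalpy of the saddle point minus the enthalpy of the starting point. For this step the calculation has a 3.3 kcal/mol barrier above the separated molecules, in enthalpy at ωB97M-V/def2-TZVP//B3LYP-D3(BJ)/def2-SVP in the gas phase.

On to free energy. Here I note a 16.4 kcal/mol barrier above the separated molecules, in free energy (harmonic, 1 atm) at ωB97M-V/def2-TZVP//B3LYP-D3(BJ)/def2-SVP in the gas phase. I switch the treatment of the low modes and note a 17.3 kcal/mol barrier above the separated molecules, in free energy (low modes after Grimme, 1 atm) at ωB97M-V/def2-TZVP//B3LYP-D3(BJ)/def2-SVP in the gas phase.

The standard state is the last thing I change. I return to the harmonic treatment and record a 14.5 kcal/mol barrier above the separated molecules, in free energy (harmonic, 1 M) at ωB97M-V/def2-TZVP//B3LYP-D3(BJ)/def2-SVP in the gas phase. Grimme's treatment on that same standard state brings a 15.4 kcal/mol barrier above the separated molecules, in free energy (low modes after Grimme, 1 M) at ωB97M-V/def2-TZVP//B3LYP-D3(BJ)/def2-SVP in the gas phase.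

Now the starting point. So far I have counted from the separated molecules. The reactant end of the path is a second place to start. From there I read a 12.4 kcal/mol barrier above the complex of the two partners, in electronic energy at ωB97M-V/def2-TZVP//B3LYP-D3(BJ)/def2-SVP in the gas phase. In free energy I read a 13.0 kcal/mol barrier above the complex of the two partners, in free energy (harmonic, 1 atm) at ωB97M-V/def2-TZVP//B3LYP-D3(BJ)/def2-SVP in the gas phase.

How far apart do the two zeros lie? Counted from the complex of the two partners the barrier in electronic energy at B3LYP-D3(BJ)/def2-SVP in the gas phase is 13.0 kcal/mol higher than counted from the separated molecules. One caution: in a basis of this size each partner borrows the other's basis functions once the two are close, which lowers the complex and the transition state by a few kcal/mol against the separated molecules (basis-set superposition).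

Where does the step lead? The path shows a reaction energy that comes to -102.4 kcal/mol between the minima at the two ends of the path, in electronic energy at B3LYP-D3(BJ)/def2-SVP in the gas phase. The step ends with a reaction energy that comes to -108.2 kcal/mol between the minima at the two ends of the path, in electronic energy at ωB97M-V/def2-TZVP//B3LYP-D3(BJ)/def2-SVP in the gas phase.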